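For the step `C[C@H:6]1[CH:4]=[C:7](c2ccc(F)cc2)[CH2:2][C:1]1=[O:9]>>C/[CH:6]=[CH:4]\[C:7](c1ccc(F)cc1)=[CH2:2].[C-:1]#[O+:9]`, how much does the barrier depend on the level of theory you pick?

Let us begin with the bonds. C6-C1 and C2-C1 break, and C1 leaves the ring with O9 still attached. The carbon skeleton that stays behind gets its new pattern from changes of order: C6-C4 rises to a double bond, C7-C2 rises to a double bond, and C4-C7 drops to a single bond. Between C1 and O9, the drawn double bond becomes the triple bond of carbon monoxide. Now look at the ketone on the left. Its ring has five atoms: C1, C2, C7, C4 and C6. The methyl group stands on C6, and the fluorophenyl group stands on C7.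

The step drawn here, read from left to right, is a cheletropic loss of carbon monoxide from a cyclic ketone to a diene.

The saddle point of this step and the minima on both sides were optimised at B3LYP-D3(BJ)/def2-SVP, and every other level you meet below is a single point on those geometries. What does each of the other levels do to the barrier? In which direction, and by how much? And what becomes of the energy between the two sides of the reaction?

One convention comes before any number: barriers are counted from the reactant at its lowest located minimum; unless something else is named they are given in electronic energy, in the gas phase, at B3LYP-D3(BJ)/def2-SVP.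

Begin with the two levels that differ from the geometry's own level in the basis set alone. With the first of these, set against B3LYP-D3(BJ)/def2-SVP, B3LYP-D3(BJ)/6-31G(d)//B3LYP-D3(BJ)/def2-SVP lowers the barrier, counted from the reactant at its lowest located minimum, by 2.0 kcal/mol, both in electronic energy in the gas phase. With the second, set against B3LYP-D3(BJ)/def2-SVP, B3LYP-D3(BJ)/def2-TZVP//B3LYP-D3(BJ)/def2-SVP lowers the barrier, counted from the reactant at its lowest located minimum, by 4.0 kcal/mol, both in electronic energy in the gas phase. Two levels remain, each with another functional and its own basis set. Under the first of them, set against B3LYP-D3(BJ)/def2-SVP, M06-2X/6-311+G(d,p)//B3LYP-D3(BJ)/def2-SVP moves the barrier, counted from the reactant at its lowest located minimum, by 0.2 kcal/mol, which counts as about the same, both in electronic energy in the gas phase. Under the second, set against B3LYP-D3(BJ)/def2-SVP, PBE0-D3(BJ)/def2-TZVP//B3LYP-D3(BJ)/def2-SVP raises the barrier, counted from the reactant at its lowest located minimum, by 3.4 kcal/mol, both in electronic energy in the gas phase.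

What are the barriers themselves, taken in that order? Written out level by level, the barrier in electronic energy above the reactant at its lowest located minimum in the gas phase, always with the saddle point and the minima on both sides as optimised at B3LYP-D3(BJ)/def2-SVP, comes to 58.1 kcal/mol at B3LYP-D3(BJ)/def2-SVP, 56.1 kcal/mol at B3LYP-D3(BJ)/6-31G(d), 54.0 kcal/mol at B3LYP-D3(BJ)/def2-TZVP, 57.9 kcal/mol at M06-2X/6-311+G(d,p) and 61.5 kcal/mol at PBE0-D3(BJ)/def2-TZVP.

Now the energy of the products, with the levels in the same order. The geometry's own level comes first, with a reaction energy in electronic energy between the separate, relaxed molecules of the two sides at B3LYP-D3(BJ)/def2-SVP in the gas phase that comes to 32.5 kcal/mol. Next stands a reaction energy in electronic energy between the separate, relaxed molecules of the two sides at B3LYP-D3(BJ)/6-31G(d)//B3LYP-D3(BJ)/def2-SVP in the gas phase that comes to 31.9 kcal/mol. The other basis set gives a reaction energy in electronic energy between the separate, relaxed molecules of the two sides at B3LYP-D3(BJ)/def2-TZVP//B3LYP-D3(BJ)/def2-SVP in the gas phase that comes to 26.0 kcal/mol. The remaining two levels give a reaction energy in electronic energy between the separate, relaxed molecules of the two sides at M06-2X/6-311+G(d,p)//B3LYP-D3(BJ)/def2-SVP in the gas phase that comes to 26.3 kcal/mol and a reaction energy in electronic energy between the separate, relaxed molecules of the two sides at PBE0-D3(BJ)/def2-TZVP//B3LYP-D3(BJ)/def2-SVP in the gas phase that comes to 37.3 kcal/mol.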